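Question: what does the barrier mean for the loss of carbon dioxide from the lactone `N#Cc1ccc([C@@H]2C=CCC(=O)O2)cc1`, and how does its value depend on the kind of energy quoted?

Start from the structure as drawn, `N#Cc1ccc([C@@H:9]2[CH:7]=[CH:6][CH2:2][C:5](=O)[O:3]2)cc1`. The ring has six members. C9 carries the cyanophenyl group and is bonded to the ring oxygen O3 and to the alkene carbon C7. C2 is a methylene group between the alkene carbon C6 and the ester carbon C5, which bears the carbonyl oxygen. To reach the diene `[CH2:2]=[CH:6]/[CH:7]=[CH:9]/c1ccc(C#N)cc1` and `O=[C:5]=[O:3]`, C2-C5 breaks and C9-O3 breaks. C2-C6 rises to a double bond, C7-C9 rises to a double bond, O3-C5 rises to a double bond, and C6-C7 drops to a single bond.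

The forecaster reasoned that the aryl group on C9 could spread out whatever charge or radical character develops there as the bond to oxygen stretches. It reasoned that this should ease the climb relative to a lactone lacking the aryl group. The forecaster argued that breaking both ring bonds in a single event, with no bicyclic frame to push it, should still be costly. For the reaction energy, the forecaster thought that the new pi bond of carbon dioxide would be unusually strong, and that the diene would profit from conjugation with the aryl ring. The fragmentation was therefore expected to release energy.

A convention is needed now: unless something else is named, an energy here is an electronic energy at ωB97M-V/def2-TZVP on geometries from B3LYP-D3(BJ)/def2-SVP in the gas phase, and a barrier is counted from the reactant at its lowest located minimum. For the saddle point the calculation finds a barrier of 39.5 kcal/mol in electronic energy above the reactant at its lowest located minimum at ωB97M-V/def2-TZVP//B3LYP-D3(BJ)/def2-SVP in the gas phase. On this height, the blind forecast of 36.0 kcal/mol for the barrier in electronic energy above the reactant at its lowest located minimum at ωB97M-V/def2-TZVP//B3LYP-D3(BJ)/def2-SVP in the gas phase came out 3.5 kcal/mol too low. The two sides of the equation are separated by a reaction energy of -2.3 kcal/mol in electronic energy between the separate, relaxed molecules of the two sides at ωB97M-V/def2-TZVP//B3LYP-D3(BJ)/def2-SVP in the gas phase. The blind forecast of -12.0 kcal/mol for the reaction energy in electronic energy between the separate, relaxed molecules of the two sides at ωB97M-V/def2-TZVP//B3LYP-D3(BJ)/def2-SVP in the gas phase came out 9.7 kcal/mol too low.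

Now the same saddle point in other kinds of energy. With zero-point energy included, going from electronic energy to electronic energy with zero-point energy at B3LYP-D3(BJ)/def2-SVP in the gas phase lowers the barrier, counted from the reactant at its lowest located minimum, by 2.0 kcal/mol. Next, going from electronic energy to enthalpy at B3LYP-D3(BJ)/def2-SVP in the gas phase lowers the barrier, counted from the reactant at its lowest located minimum, by 1.9 kcal/mol. The enthalpy version is a barrier of 37.6 kcal/mol in enthalpy above the reactant at its lowest located minimum at ωB97M-V/def2-TZVP//B3LYP-D3(BJ)/def2-SVP in the gas phase. For the harmonic free energy, going from electronic energy to free energy (harmonic, 1 atm) at B3LYP-D3(BJ)/def2-SVP in the gas phase moves the barrier, counted from the reactant at its lowest located minimum, by 0.9 kcal/mol, which counts as about the same. Treating the low modes after Grimme yields a barrier of 37.8 kcal/mol in free energy (low modes after Grimme, 1 atm) above the reactant at its lowest located minimum at ωB97M-V/def2-TZVP//B3LYP-D3(BJ)/def2-SVP in the gas phase. The standard state of a free energy for dissolved species is a fixed reference concentration of each species, in place of the reference pressure used for a gas. Quoted in that state, the step has a barrier of 37.8 kcal/mol in free energy (low modes after Grimme, 1 M) above the reactant at its lowest located minimum at ωB97M-V/def2-TZVP//B3LYP-D3(BJ)/def2-SVP in the gas phase.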